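Notes to self on this ring closure, `C[C:3](=[CH2:7])[C:1](N)=[C:8](N)N>>C[C:3]1=[C:1](N)[C:8](N)(N)[CH2:7]1`. Start with what sits where in the reactant `[CH2:7]=[C:3](C)[C:1](N)=[C:8](N)N`. The reacting chain is C7, C3, C1, C8. C7 is a plain methylene end. C3 carries a methyl group. C1 carries one amino group, and C8 carries two. In the product `CC1=C(N)C(N)(N)C1` these four carbons make a four-membered ring.

Bond bookkeeping from the drawings: C8-C7 forms, which closes the ring. C1-C8 drops to a single bond. C3-C7 drops to a single bond. C1-C3 rises to a double bond. Nothing is broken outright, and the reacting atoms form a ring of four at the transition state.

What one would expect from the structures alone, as a forecaster put it. The forecaster reasoned that the two chain ends rotate toward each other while the pi system reorganizes, and it reasoned that no intermediate would appear. The path should therefore show a single transition state and no second stage. The forecaster argued that C8 would give up the conjugation of its two amino lone pairs on becoming saturated, and it thought the small ring would cost energy as well. The closure was expected to be uphill for these reasons, so the transition state should come late. The forecaster judged that the twist of the four-electron system would give poor overlap at the new bond, and it thought the three amino groups and the methyl group would get in each other's way during the twist. The barrier should therefore be high.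

Conventions for everything below: the level is B3LYP-D3(BJ)/def2-SVP in the gas phase and the energies are given in electronic energy, unless something else is named; a barrier is counted from the minimum at the reactant end of the path. Also, by bond order is meant the Wiberg bond order in the IAO basis, by charge the IAO charge.

Now walk the path from the reactant end, keeping an eye on the gap between the two chain ends. In the opening part of the stretch, 24% into the stretch of the path in which the bonds change, the electronic energy at B3LYP-D3(BJ)/def2-SVP in the gas phase stands at 27.2 kcal/mol above the minimum at the reactant end of the path; C8-C7 is 2.54 Å long (bond order 0.17). On the location of the top of the path: the blind forecast that the transition state would be late does not hold: judged by how far the bond changes have come, the transition state is central.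

How high is that top? The calculation gives a barrier of 37.1 kcal/mol in electronic energy above the minimum at the reactant end of the path at B3LYP-D3(BJ)/def2-SVP in the gas phase. With the second functional on the same geometry it gives a barrier of 38.5 kcal/mol in electronic energy above the minimum at the reactant end of the path at ωB97M-V/def2-TZVP//B3LYP-D3(BJ)/def2-SVP in the gas phase. On the height: the blind forecast of 36.0 kcal/mol for the barrier in electronic energy above the minimum at the reactant end of the path at B3LYP-D3(BJ)/def2-SVP in the gas phase came out 1.1 kcal/mol too low, which counts as a hit.

Next thing to look at is the product side, where the ring is close to its final form. There, 98% into the stretch of the path in which the bonds change, the electronic energy at B3LYP-D3(BJ)/def2-SVP in the gas phase stands at 20.8 kcal/mol above the minimum at the reactant end of the path; C8-C7 is 1.71 Å long (bond order 0.88). On the shape of the path: the blind forecast that the path would run in one stage holds: the path runs in one stage.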